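`C[C:5](C)=[C:3]=O.c1csc([C:2]#[CH:4])c1>>C[C:5]1(C)[C:3](=O)[C:2](c2cccs2)=[CH:4]1`

`C[C:5](C)=[C:3]=O.Cl[C:2]#[CH:4]>>C[C:5]1(C)[C:3](=O)[C:2](Cl)=[CH:4]1`

Each of the two reactions drawn here, read from left to right, is a [2+2] cycloaddition of a ketene with an alkyne to a cyclobutenone.

The 2-thienyl member and the chloro member start from the same ketene, dimethylketene, in which C5 carries two methyl groups and a double bond to C3, and C3 carries a double bond to oxygen. Each alkyne partner is terminal: C4 bears a hydrogen atom and is triply bonded to C2. In both members two bonds form: C5-C4 joins the methyl-bearing ketene carbon to the terminal alkyne carbon, and C3-C2 joins the central ketene carbon to the substituted alkyne carbon. No bond breaks outright: C5-C3 drops to a single bond, and C2-C4 goes from a triple bond to a double bond. The one group that is changed sits on C2, an atom that gains a bond. In the 2-thienyl member, C2 carries a thiophene ring, attached through a ring carbon next to sulfur; in the chloro member, C2 carries a chlorine atom. Each product is a four-membered ring of C5, C3, C2 and C4, with C3 as its carbonyl carbon, two methyl groups on C5 and a hydrogen atom on C4.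

The geometries come from B3LYP-D3(BJ)/def2-SVP for both levels; a gap is called only where it is larger than 1.0 kcal/mol; every barrier below is an electronic energy in the gas phase; the two barriers have the same kind of zero: the separated molecules. At B3LYP-D3(BJ)/def2-SVP, the 2-thienyl member has a barrier of 22.9 kcal/mol and the chloro member one of 24.1 kcal/mol; between the two lies a gap of 1.2 kcal/mol, the 2-thienyl member being the lower. The barriers at B3LYP-D3(BJ)/def2-TZVP are 25.8 kcal/mol for the 2-thienyl member and 26.1 kcal/mol for the chloro member: the two lie 0.3 kcal/mol apart, too close to call. The change from B3LYP-D3(BJ)/def2-SVP to B3LYP-D3(BJ)/def2-TZVP moves the 2-thienyl member's barrier by +2.9 kcal/mol and the chloro member's by +2.0 kcal/mol; taken as the chloro member's barrier less the 2-thienyl member's, the gap is +1.2 kcal/mol at B3LYP-D3(BJ)/def2-SVP and +0.3 kcal/mol at B3LYP-D3(BJ)/def2-TZVP, a move of 0.9 kcal/mol. Across 60 counted pairs of 53 reactions in this class, the median size of a barrier's move is 2.9 kcal/mol, that of a gap's move 0.8 kcal/mol; 1.3 kcal/mol or less is the move of eight gaps in ten; the order that is called at B3LYP-D3(BJ)/def2-SVP, in 50 pairs, stands at B3LYP-D3(BJ)/def2-TZVP in 46, is turned round in none and is too close to call in 4; this pair is one of those counted. As for a further pair of this class, the gap at B3LYP-D3(BJ)/def2-SVP stands for the gap at B3LYP-D3(BJ)/def2-TZVP, give or take 1.3 kcal/mol in eight cases of ten; a barrier by itself moves by 2.9 kcal/mol in the median, at least twice as far as a gap (0.8 kcal/mol); none of these numbers says how accurate either level is. For this pair the gap's move is 0.9 kcal/mol: within the 1.3 kcal/mol that covers eight cases of ten; the order of the two is called at B3LYP-D3(BJ)/def2-SVP and too close to call at B3LYP-D3(BJ)/def2-TZVP.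

How often such an estimate holds was counted on some computed cases of the class; for further cases it may hold less often.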